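Read as drawn, the cyclopropyl member is `CN(C)C(=O)[CH:4]=[N+:1]=[N-:3].C1CC1[C:5]#[CH:2]>>CN(C)C(=O)[C@H:4]1[N:1]=[N:3][C:5](C2CC2)=[CH:2]1` and the methoxymethyl member is `CN(C)C(=O)[CH:4]=[N+:1]=[N-:3].COC[C:5]#[CH:2]>>COC[C:5]1=[CH:2][C@H:4](C(=O)N(C)C)[N:1]=[N:3]1`. Both start from the same diazo molecule, `CN(C)C(=O)[CH:4]=[N+:1]=[N-:3]`, whose C4 carries a dimethylamide group and one hydrogen and whose terminal nitrogen is N3. The alkyne partners are `[CH:2]#[C:5]C1CC1` and `[CH:2]#[C:5]COC`. In each alkyne C2 is the terminal carbon and bears hydrogen, while C5 bears the group that varies: a cyclopropyl ring in one member, and a methylene group carrying a methoxy group in the other. Two bonds form, C4-C2 and N3-C5. The change therefore sits directly on an atom that gains a bond, and the oxygen of the methoxymethyl group stands two bonds away from C5. The two reactions differ in nothing else.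

From these structures the forecaster reasoned that C4 would be the nucleophilic end of the dipole and that N3 would be the electrophilic end. It reasoned that an alkyne with a raised highest occupied orbital should react faster. The forecaster thought that the bent ring bonds of the cyclopropyl group would conjugate with the alkyne and would raise that orbital. It also reasoned that the ring would stabilise positive charge developing at C5. The forecaster judged that the methoxymethyl group would be a weak acceptor through its oxygen and that it would lower the orbital energies of the alkyne. The forecaster concluded that the cyclopropyl alkyne would have the lower barrier and that a clear gap would separate the two members.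

Energies are given in electronic energy at ωB97M-V/def2-TZVP//B3LYP-D3(BJ)/def2-SVP in the gas phase and a barrier is counted from the separated molecules, unless something else is named. The blind forecast that the cyclopropyl member would have the lower barrier does not hold: the barrier in electronic energy above the separated molecules at ωB97M-V/def2-TZVP//B3LYP-D3(BJ)/def2-SVP in the gas phase for the cyclopropyl member, 20.7 kcal/mol, is higher than that for the methoxymethyl member, 18.8 kcal/mol. On the size of the gap, the blind forecast of 2.0 kcal/mol for the gap by which the cyclopropyl member would lie below the other, both barriers taken in electronic energy above the separated molecules at ωB97M-V/def2-TZVP//B3LYP-D3(BJ)/def2-SVP in the gas phase, came out 3.9 kcal/mol too large. In the calculation, the barrier in electronic energy above the separated molecules at ωB97M-V/def2-TZVP//B3LYP-D3(BJ)/def2-SVP in the gas phase of the cyclopropyl member lies 1.9 kcal/mol above that of the methoxymethyl member.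

Each member's transition state has the reacting atoms in a ring of five atoms, and the carbonyl group on C4 is s-trans in each. What sits at C5, the atom that carries the varied group and receives N3? Charges are IAO charges and bond orders are Wiberg bond orders in the IAO basis, at B3LYP-D3(BJ)/def2-SVP. The two saddle points show a charge of -0.06 e on C5 at the transition state of the cyclopropyl member, beside a charge of -0.08 e on C5 at the transition state of the methoxymethyl member. For the two forming bonds, C4-C2 and N3-C5, and the atoms around them, the two members are about the same in the mean share of their change in bond order that the two forming bonds have made, the charge on C4, the charge on N3, the charge on C2 and the synchronicity, all at the transition state. As for the position on the path, the transition state is early in both members.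

The step ends at the rings drawn as `CN(C)C(=O)[C@@H:4]1[CH:2]=[C:5](C2CC2)[N:3]=[N:1]1` and `COC[C:5]1=[CH:2][C@H:4](C(=O)N(C)C)[N:1]=[N:3]1`, each of five atoms, with C4 bonded to N1 and C2, a double bond between N1 and N3, and a double bond between C5 and C2. Where the two products stand, the reaction energy in electronic energy between the separate, relaxed molecules of the two sides at ωB97M-V/def2-TZVP//B3LYP-D3(BJ)/def2-SVP in the gas phase for the cyclopropyl member, -50.5 kcal/mol, is higher than that for the methoxymethyl member, -51.9 kcal/mol. A second pair of barriers closes the comparison: the barrier in electronic energy above the separated molecules at B3LYP-D3(BJ)/def2-SVP in the gas phase for the methoxymethyl member, 14.0 kcal/mol, is lower than that for the cyclopropyl member, 16.1 kcal/mol.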